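Look at the two molecules as drawn, and start with what sits on the reacting atoms. In `C[CH:9]=[C:4]=O` you have a ketene: C4 carries its own oxygen and is double-bonded to C9, and C9 carries a methyl group and a hydrogen. In `COC(C[CH:1]=[O:6])OC` you have an aldehyde: C1 is double-bonded to O6 and carries a hydrogen. Next to C1 stands a methylene group, which is joined to a carbon bearing two methoxy groups.

What has to change? Compare the product, `COC(C[C@@H:1]1[C@@H:9](C)[C:4](=O)[O:6]1)OC`. C9-C1 forms and C4-O6 forms, and a four-membered ring of C1, C9, C4 and O6 closes. C9-C4 drops to a single bond, and C1-O6 drops to a single bond.

So you have the whole step in front of you, and questions remain open. How high is the barrier? What is the reaction energy? And how far do those numbers differ from level to level? The saddle point and the minima on both sides were optimised at B3LYP-D3(BJ)/def2-SVP, and every other level here is a single point on those geometries.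

What follows is electronic energy at B3LYP-D3(BJ)/def2-SVP in the gas phase wherever nothing else is named, with each barrier counted from the separated molecules. For this step the calculation finds a 17.8 kcal/mol barrier in electronic energy above the separated molecules at B3LYP-D3(BJ)/def2-SVP in the gas phase. Between the two sides it has a reaction energy of -35.8 kcal/mol in electronic energy between the separate, relaxed molecules of the two sides at B3LYP-D3(BJ)/def2-SVP in the gas phase.

Now keep the functional and swap the basis set. What comes out for the same saddle point? The calculation has a 16.7 kcal/mol barrier in electronic energy above the separated molecules at B3LYP-D3(BJ)/6-31G(d)//B3LYP-D3(BJ)/def2-SVP in the gas phase. For the two sides you get a reaction energy of -37.0 kcal/mol in electronic energy between the separate, relaxed molecules of the two sides at B3LYP-D3(BJ)/6-31G(d)//B3LYP-D3(BJ)/def2-SVP in the gas phase. Going from B3LYP-D3(BJ)/def2-SVP to B3LYP-D3(BJ)/6-31G(d)//B3LYP-D3(BJ)/def2-SVP, in electronic energy in the gas phase, lowers the barrier, counted from the separated molecules, by 1.1 kcal/mol.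

Next, change the functional as well. What do you get with the first of the two remaining levels? Here the saddle point stands at a 24.0 kcal/mol barrier in electronic energy above the separated molecules at ωB97X-D/6-311+G(d,p)//B3LYP-D3(BJ)/def2-SVP in the gas phase. The two sides are separated by a reaction energy of -36.4 kcal/mol in electronic energy between the separate, relaxed molecules of the two sides at ωB97X-D/6-311+G(d,p)//B3LYP-D3(BJ)/def2-SVP in the gas phase. Going from B3LYP-D3(BJ)/def2-SVP to ωB97X-D/6-311+G(d,p)//B3LYP-D3(BJ)/def2-SVP, in electronic energy in the gas phase, raises the barrier, counted from the separated molecules, by 6.2 kcal/mol.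

One level remains, with that same functional and another basis set. How does the step look there? You find a 24.1 kcal/mol barrier in electronic energy above the separated molecules at ωB97X-D/def2-TZVP//B3LYP-D3(BJ)/def2-SVP in the gas phase. The two sides come out with a reaction energy of -36.0 kcal/mol in electronic energy between the separate, relaxed molecules of the two sides at ωB97X-D/def2-TZVP//B3LYP-D3(BJ)/def2-SVP in the gas phase. Going from B3LYP-D3(BJ)/def2-SVP to ωB97X-D/def2-TZVP//B3LYP-D3(BJ)/def2-SVP, in electronic energy in the gas phase, raises the barrier, counted from the separated molecules, by 6.3 kcal/mol.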